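The cyclopentyl member: `CC[C@@:7]1(C2CCCC2)[CH2:1][C:3](=O)[O:5]1>>CC[C:7](C1CCCC1)=[CH2:1].O=[C:3]=[O:5]`

The cyclopropyl member: `CC[C@@:7]1(C2CC2)[CH2:1][C:3](=O)[O:5]1>>CC[C:7](C1CC1)=[CH2:1].O=[C:3]=[O:5]`

The two reactions drawn here belong to one class: read from left to right, each is a loss of carbon dioxide from a beta-lactone ([2+2] cycloreversion to an alkene).

One thing differs between the two structures: the group on C7, cyclopentyl in the cyclopentyl member, cyclopropyl in the cyclopropyl member. Cyclopentyl is a saturated ring of five carbons, cyclopropyl a saturated ring of three. Everything else in the drawings is shared, so the rest of these notes covers the cyclopentyl member and the cyclopropyl member at once. Each reactant is built on a four-membered lactone ring of three carbons and one oxygen. Going round that ring: C7 is bonded to O5, O5 to the carbonyl carbon C3, C3 to the methylene C1, and C1 back to C7. C7 also carries an ethyl group, which stays put. The varied group is attached directly to C7 through one of its ring carbons, and C7 is itself a reacting atom. Two bonds break, on opposite sides of the ring: C1-C3 and C7-O5. No new bond forms between separate atoms. C1-C7 rises to a double bond, and O5-C3 rises to a double bond. The products are carbon dioxide, made of C3, O5 and the carbonyl oxygen, and an alkene with a methylene end at C1 and with C7 bearing the ethyl group and the varied ring.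

Both members' barriers are counted from the reactant at its lowest located minimum; one set of geometries, from B3LYP-D3(BJ)/def2-SVP, serves both levels; the barriers are given in electronic energy, in the gas phase; a gap is called only where it is larger than 1.0 kcal/mol.

At M06-2X/def2-TZVP the calculation gives 36.9 kcal/mol for the cyclopentyl member and 35.7 kcal/mol for the cyclopropyl member: the cyclopropyl member has the lower barrier, by 1.2 kcal/mol.

At ωB97M-V/def2-TZVP, the cyclopentyl member has a barrier of 36.6 kcal/mol and the cyclopropyl member one of 35.6 kcal/mol; with 1.0 kcal/mol between the two, the barriers are too close to call.

The cyclopentyl member's barrier moves by -0.3 kcal/mol from M06-2X/def2-TZVP to ωB97M-V/def2-TZVP, the cyclopropyl member's by -0.1 kcal/mol; the gap, the cyclopropyl member's barrier less the cyclopentyl member's, goes from -1.2 kcal/mol to -1.0 kcal/mol: a move of 0.2 kcal/mol.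

Over 196 counted pairs, made of 106 reactions of this class, by size, the median move is 0.6 kcal/mol for a barrier and 0.3 kcal/mol for a gap, and eight gaps of ten move by 0.5 kcal/mol or less; counted over the 145 pairs whose gap is called at M06-2X/def2-TZVP: the same order at ωB97M-V/def2-TZVP in 139, the other order in none, too close to call in 6; the count takes in this pair too.

Where a further pair of the class comes in, the gap at M06-2X/def2-TZVP stands for the gap at ωB97M-V/def2-TZVP, give or take 0.5 kcal/mol in eight cases of ten; a barrier by itself moves by 0.6 kcal/mol in the median, at least twice as far as a gap (0.3 kcal/mol); these numbers are on the change of level alone, not on how true either level is.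

Worked on this pair: a move of 0.2 kcal/mol, within the allowance of 0.5 kcal/mol; the cyclopropyl member has the lower barrier at M06-2X/def2-TZVP; at ωB97M-V/def2-TZVP the two are too close to call.

How often such an estimate holds was counted on some computed cases of the class; for further cases it may hold less often.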